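`C[S@:8](=[O:5])[CH2:7]/[CH:6]=[CH:2]/c1ccccc1Cl`

The bonds to be made and broken are C2-O5, which forms, and C7-S8, which breaks, in the reaction as drawn: `C[S@:8](=[O:5])[CH2:7]/[CH:6]=[CH:2]/c1ccccc1Cl>>C[S:8][O:5][C@H:2](c1ccccc1Cl)[CH:6]=[CH2:7]`.

As drawn, from left to right, this step is a [2,3]-sigmatropic rearrangement of an allylic sulfoxide or selenoxide (the Mislow-Evans type).

What is the molecule on the left? It is a sulfoxide whose sulfur, S8, carries a methyl group, the oxygen O5 and the methylene carbon C7, and S8 is drawn as a stereocentre. C7 is joined to C6, and C6 is double-bonded to C2 in a trans alkene. C2 carries one hydrogen and an ortho-chlorophenyl group.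

What is the molecule on the right? It is a sulfenate ester: S8 carries the methyl group and O5, and O5 is joined to C2. C2 is a stereocentre here, bearing one hydrogen, O5, the ortho-chlorophenyl group and C6. C6 carries one hydrogen, and C7 is a terminal methylene carbon.

What becomes of the bonds that link these atoms? C6-C7 rises to a double bond, C2-C6 drops to a single bond, and S8-O5 drops to a single bond.

Which atoms make up the ring of the transition state? The reacting atoms form a ring of five atoms: C2, C6, C7, S8 and O5.

The energies are electronic, in the gas phase; a reaction energy is the difference between the reactant and the product, each at its lowest located minimum; the geometries come from B3LYP-D3(BJ)/def2-SVP and stay the same at both levels. From B3LYP-D3(BJ)/def2-SVP to B3LYP-D3(BJ)/def2-TZVP this step's reaction energy goes from -6.5 kcal/mol to 6.8 kcal/mol, a shift of +13.3 kcal/mol; so the reaction energy changes sign with the level. For this class (191 counted steps), the shift has its median at +11.6 kcal/mol; +6.4 kcal/mol to +13.1 kcal/mol holds eight of ten; this step, one of those counted, lies over that span. On a further step of the class, the class's rule gives that step's reaction energy at B3LYP-D3(BJ)/def2-TZVP as the one at B3LYP-D3(BJ)/def2-SVP plus 11.6 kcal/mol, allowing 5.2 kcal/mol, that span's farthest reach from its median; what the margin covers is the shift's spread among the counted steps, not the error of either level. Worked on this step, -6.5 kcal/mol plus 11.6 kcal/mol makes 5.1 kcal/mol; the calculation at B3LYP-D3(BJ)/def2-TZVP has 6.8 kcal/mol, a gap of 1.7 kcal/mol, inside the margin; the rule aside, 13.3 kcal/mol separates the value at B3LYP-D3(BJ)/def2-SVP from the value at B3LYP-D3(BJ)/def2-TZVP; since the margin is the span's longer side, a step beyond the end nearer the median can still lie inside it.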